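The question is which bonds change in `C[CH:8]([N:3]1C[CH2:4]1)[CH3:9]>>C[CH-:8][N+:3]1=[CH:4]C1.[CH4:9]`, and what barrier the calculation gives for this step.

C9-H4 has to be made, and C8-C9 and C4-H4 have to be broken. The steps of its class are taken from two public data sets and computed anew: those in which the same pattern of bonds between the same elements forms, breaks and changes in order.

The reactant, `C[CH:8]([CH3:9])[N:3]1C[CH2:4]1`, is an aziridine with an isopropyl group on nitrogen. Its three-membered ring consists of N3, C4 and one further carbon that carries no label. C4 and that carbon are both methylene groups, and H4 is one of the two hydrogens on C4. N3 bears three single bonds, two within the ring and one to C8 outside it. C8 is the isopropyl carbon that stands on nitrogen: it carries one hydrogen and two methyl groups, of which one is C9 and the other has no label. The molecule is neutral, and none of its atoms bears a formal charge.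

C8 and C4 are both bonded to N3, so C4 and C9 are linked through N3 and C8. H4 passes from C4 to C9, and C9 parts from C8, all in the same step. One molecule gives two. C9 already has three hydrogens, and with H4 on it this carbon is that of methane, `C`.

The other product, `C[CH-:8][N+:3]1=[CH:4]C1`, is new in two places: the three-membered ring now has a double bond from N3 to C4, with a formal positive charge on N3, and C8 bears a formal negative charge beside its hydrogen and its unlabelled methyl group.

Barriers from the minimum at the reactant end of the path, in electronic energy, in the gas phase, on geometries optimised at B3LYP-D3(BJ)/def2-SVP. 91.5 kcal/mol at M06-2X/def2-TZVP, 91.9 kcal/mol at ωB97M-V/def2-TZVP: this step's barrier moves by +0.4 kcal/mol between the two. For that change the class's median is +0.4 kcal/mol over 79 steps computed alike; eight of ten lie between -0.1 kcal/mol and +0.8 kcal/mol; this step lies inside that span. Between M06-2X/def2-TZVP and ωB97M-V/def2-TZVP the class's median move is small, +0.4 kcal/mol: on a next step of this class computed alike it is the allowance that counts: 0.5 kcal/mol around the barrier at M06-2X/def2-TZVP with the median added, as in eight of ten or more of these steps. For this step too the sum came within the allowance: 91.9 kcal/mol, 0.0 kcal/mol from its barrier at ωB97M-V/def2-TZVP; taken as it is, the barrier at M06-2X/def2-TZVP misses that at ωB97M-V/def2-TZVP by 0.4 kcal/mol; this step is itself among the 79 steps counted.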